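The formyl member: `O=Cc1ccc([C:6]#[N+:8][S-:5])cc1.Cl[C:4]#[CH:7]>>O=Cc1ccc(-[c:6]2[n:8][s:5][cH:7][c:4]2Cl)cc1`. The methoxymethyl member: `COCc1ccc([C:6]#[N+:8][S-:5])cc1.Cl[C:4]#[CH:7]>>COCc1ccc(-[c:6]2[n:8][s:5][cH:7][c:4]2Cl)cc1`.

The pair shown is made of two reactions of a single class: each time, from left to right as drawn, a 1,3-dipolar cycloaddition of a nitrile sulfide to an alkyne.

The single change between the two structures is the group on the benzene ring: the formyl member carries a formyl group where the methoxymethyl member carries a methoxymethyl group. The formyl group is a carbon with a hydrogen and a double bond to oxygen; the methoxymethyl group is a methylene carbon joined through oxygen to a methyl group. On the left-hand side of each reaction stand two molecules. One is the benzene ring with that group and, opposite it, the nitrile sulfide unit: C6 triple-bonded to N8, which bears the positive charge, and N8 bonded to S5, which bears the negative charge. The other is the alkyne, with chlorine on C4 and hydrogen on C7. On the right-hand side stands one molecule, in which C6, N8, S5, C7 and C4 make up a five-membered ring and both formal charges are gone. The new bonds are C6-C4 and S5-C7. No bond is lost outright, but the triple bonds C6-N8 and C4-C7 of the left-hand side are double bonds in the ring as drawn. The changed group is neither on a reacting atom nor next to one. On the left-hand side it sits across the benzene ring from the carbon that carries C6, and on the right-hand side it has that same place, across the benzene ring from the carbon that carries the new five-membered ring at C6.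

Either member's reaction energy is a difference between the separate, relaxed molecules of the two sides: right-hand side less left-hand side; two reaction energies within 1.0 kcal/mol of each other are too close to call; otherwise the more negative one is named as the lower; the reaction energies compared are electronic ones, from the single level B3LYP-D3(BJ)/def2-SVP; the same structures, those optimised in the gas phase, are used in both media.

For the reaction energy in the gas phase the calculation returns -84.2 kcal/mol for the formyl member and -83.4 kcal/mol for the methoxymethyl member; the two differ by 0.8 kcal/mol: too close to call.

The formyl member's reaction energy in a conductor-like polarizable continuum model of toluene amounts to -82.9 kcal/mol, the methoxymethyl member's to -81.8 kcal/mol; the difference comes to 1.1 kcal/mol, and the lower value belongs to the formyl member.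

The difference, the methoxymethyl member's reaction energy less the formyl member's, is itself a reaction energy: that of a formal exchange, the methoxymethyl member's reaction run forwards and the formyl member's run backwards.

Between the gas phase and the conductor-like model of toluene the shifts in reaction energy are +1.3 kcal/mol for the formyl member, +1.6 kcal/mol for the methoxymethyl member; that takes the difference from +0.8 kcal/mol to +1.1 kcal/mol: a change of 0.3 kcal/mol.

For this class the count runs over 363 pairs, which draw on 281 reactions: the median sizes are 1.8 kcal/mol for the shift of a reaction energy and 0.2 kcal/mol for the change of a difference; in eight pairs out of ten the change stays at 0.6 kcal/mol or less; 186 pairs can be ranked in the gas phase, and in the conductor-like model of toluene the ranking is unchanged in 176, reversed in none and lost, as too close, in 10; the pairs counted for the class include this pair.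

Looking ahead to the next pair of this class, take the difference as it stands in the gas phase and use that value in the conductor-like model of toluene: eight pairs out of ten stay within 0.6 kcal/mol; the lower member stays the lower in 176 of 186 pairs that can be ranked; one reaction energy alone shifts by 1.8 kcal/mol in the median, at least double the 0.2 kcal/mol of a difference; what is measured is the change of medium, not the error of the continuum model.

Carried over unchanged, this pair's difference would be off by 0.3 kcal/mol, within the 0.6 kcal/mol allowed; the call is too close in the gas phase; in the conductor-like model of toluene the lower reaction energy belongs to the formyl member.

How often such an estimate holds was counted on some computed cases of the class; for further cases it may hold less often.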